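The bonds to be made and broken, named by their atom labels, are read from the reaction as drawn: `CN(C)C(=O)[CH:1]=[N+:5]=[N-:4].FC(F)(F)[C:9]#[CH:3]>>CN(C)C(=O)[C@H:1]1[N:5]=[N:4][CH:3]=[C:9]1C(F)(F)F`. The step drawn here, read from left to right, is a 1,3-dipolar cycloaddition of a diazo compound to an alkyne. The left side holds two molecules. `CN(C)C(=O)[CH:1]=[N+:5]=[N-:4]` is the diazo compound: C1 bears one hydrogen and the dimethylamide group through its carbonyl carbon, and it is double-bonded to N5, which carries the formal plus charge and is double-bonded in turn to N4, the end nitrogen with the formal minus charge. `[CH:3]#[C:9]C(F)(F)F` is a terminal alkyne: C9 bears the trifluoromethyl group, C3 bears one hydrogen, and the two are joined by a triple bond. The right side holds one molecule, `CN(C)C(=O)[C@H:1]1[N:5]=[N:4][CH:3]=[C:9]1C(F)(F)F`, a five-membered ring of C1, N5, N4, C3 and C9 with no formal charges. Two bonds form: C1-C9 joins the diazo carbon to the alkyne carbon with the trifluoromethyl group, and N4-C3 joins the end nitrogen to the alkyne carbon with the hydrogen. No bond breaks outright. C1-N5 drops to a single bond, and C9-C3 goes from a triple to a double bond. C1 is now a ring carbon with four single bonds, to its hydrogen, the amide carbonyl carbon, N5 and C9, and the drawing gives it one defined configuration. Each reaction energy is taken between the separate, relaxed molecules of the two sides; the energies are electronic, in the gas phase; only the level of the energy changes: the geometries are those of B3LYP-D3(BJ)/def2-SVP. From M06-2X/def2-TZVP to ωB97M-V/def2-TZVP this step's reaction energy goes from -48.5 kcal/mol to -53.3 kcal/mol; that is a shift of -4.8 kcal/mol. Over 479 counted steps of this class, the same change of level shifts the reaction energy by -5.3 kcal/mol in the median, by -6.2 kcal/mol to -4.4 kcal/mol in eight of ten; this step, one of those counted, lies inside that span. As to a further step of the class, the reaction energy at ωB97M-V/def2-TZVP is estimated as the one at M06-2X/def2-TZVP less 5.3 kcal/mol, allowing 0.9 kcal/mol (how far the span above reaches from its median); what the margin covers is the shift's spread among the counted steps, not the error of either level. Worked on this step, -48.5 kcal/mol less 5.3 kcal/mol makes -53.8 kcal/mol; the calculation at ωB97M-V/def2-TZVP has -53.3 kcal/mol, 0.5 kcal/mol away, inside the margin.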